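Here the forecaster could see the drawn structures and the bonds that change, and it could see no computed number. The reaction is `c1ccccc1-c1[cH:5][cH:4][c:1](OC[C@@H](O)CNC2CC2)cc1.[CH3:3]>>C1=C[C:1]([C@H:4]([CH:5]=C1c1ccccc1)[CH3:3])OC[C@@H](O)CNC1CC1`. What happens here is an addition of a small carbon radical to a ring carbon of a six-membered aromatic ring. C3 is the carbon of the methyl radical. C4 is a ring carbon bearing hydrogen, bonded to C5 and to C1, and C1 carries the ether oxygen. The ring also carries a phenyl group, and the side chain on the oxygen holds a hydroxyl group and a cyclopropylamino group. One bond forms, C4-C3. In the product C4 bears the methyl group and a hydrogen, and the unpaired electron is drawn on C1.

The forecaster reasoned that the unpaired electron would spread over C1, C5 and the ring carbon para to C4. It reasoned that the carbon bearing the phenyl group would lie at a node, with almost no help from the phenyl ring at this position. The forecaster thought the lone pair of the oxygen on C1 would offer slight stabilisation. The methyl radical was thought to be close to neutral, so polar help from the ring should be small. The forecaster expected slight hindrance from the neighbouring substituent on C1. The side chain should matter little. The forecaster concluded that the barrier should be close to that for methyl addition to a simple benzene ring, or marginally lower. Weak attraction between the radical and the large substrate could trim it slightly. For the forming bond, the forecaster expected a moderately exothermic addition with a real barrier. It inferred that the transition state should be early and the forming bond long.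

Now the calculation. Gas-phase electronic energy is meant, measured from the separated molecules. Behind both geometries and energies stands OrbMol v2 (a neural network potential).

In the calculation the addition at C4 carries a 7.6 kcal/mol barrier. The blind forecast of 7.5 kcal/mol for the barrier lay 0.1 kcal/mol too low. The computed step has a -16.5 kcal/mol reaction energy, between the separate, relaxed molecules of both sides. One starting conformer lies behind the barrier.

Next, the two ring bonds at C4. The reactant shows a C1-C4 separation of 1.39 Å at the reactant end of the path and C4-C5 measuring 1.39 Å at the start of the path. The transition state shows a C1-C4 separation of 1.42 Å in the transition state and C4-C5 measuring 1.42 Å at the saddle point. The product shows C1-C4 at 1.50 Å at the product end and C4-C5 measuring 1.50 Å at the product end of the path.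

Last comes the bond between the methyl carbon and the ring. The product has C4-C3 measuring 1.55 Å at the product end of the path. The optimised transition state has a C4-C3 distance of 2.16 Å at the transition state. The forecast of 2.30 Å for C4-C3 ended up 0.14 Å too long. The potential imitates ωB97M-V in def2-TZVPD. One shift fitted to DFT on similar steps raised the energy of the separated reactants by four tenths of a kcal/mol.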